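Let us put the step on the board: `[H]/[N:2]=[C:7](/C)O.C[C:4](O)([OH:3])[CH2:5]O>>C[C:4](O)=[O:3].C[C:7](O)([NH2:2])[CH2:5]O`.

On the left, C7 carries a methyl group and a hydroxyl group and is doubly bonded to N2, which holds one hydrogen of its own. In the partner, C4 carries a methyl group, a hydroxyl group, the O3-H3 hydroxyl group and the methylene carbon C5, and C5 bears a hydroxyl group as well. Reading across to the right, we see C5-C4 break and C7-C5 form, so the methylene carbon with its hydroxyl group has moved from C4 to C7. In the same step H3-O3 breaks and N2-H3 forms. C4-O3 rises to a double bond, and C7-N2 drops to a single bond, which leaves acetic acid on one side and a carbon bearing nitrogen and oxygen on the other.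

At the saddle point the reacting atoms form a ring of six atoms. That saddle point and the minima on both sides were optimised at B3LYP-D3(BJ)/def2-SVP. We then take M06-2X/def2-TZVP and ωB97M-V/def2-TZVP as single points on those same structures. How high does this saddle point stand at each level? How far does the number differ from one level to the next?

Before any number, we fix our convention: what follows is electronic energy at B3LYP-D3(BJ)/def2-SVP in the gas phase wherever nothing else is named, with each barrier counted from the separated molecules. We take the shifts ahead of the barriers. Going from B3LYP-D3(BJ)/def2-SVP to M06-2X/def2-TZVP//B3LYP-D3(BJ)/def2-SVP, in electronic energy in the gas phase, raises the barrier, counted from the separated molecules, by 14.1 kcal/mol. For the other single point, going from B3LYP-D3(BJ)/def2-SVP to ωB97M-V/def2-TZVP//B3LYP-D3(BJ)/def2-SVP, in electronic energy in the gas phase, raises the barrier, counted from the separated molecules, by 14.6 kcal/mol.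

Now we write the barriers themselves on the board: keeping the structures of the saddle point and of the minima on both sides as B3LYP-D3(BJ)/def2-SVP gave them, the barrier in electronic energy above the separated molecules in the gas phase is 54.4 kcal/mol at B3LYP-D3(BJ)/def2-SVP, 68.5 kcal/mol at M06-2X/def2-TZVP and 69.0 kcal/mol at ωB97M-V/def2-TZVP.

What remains is the energy of the whole step, from the left side of the board to the right. We begin with a reaction energy in electronic energy between the separate, relaxed molecules of the two sides at B3LYP-D3(BJ)/def2-SVP in the gas phase that comes to -14.9 kcal/mol. Beside it we write a reaction energy in electronic energy between the separate, relaxed molecules of the two sides at M06-2X/def2-TZVP//B3LYP-D3(BJ)/def2-SVP in the gas phase that comes to -12.6 kcal/mol. The last entry on the board is a reaction energy in electronic energy between the separate, relaxed molecules of the two sides at ωB97M-V/def2-TZVP//B3LYP-D3(BJ)/def2-SVP in the gas phase that comes to -13.8 kcal/mol.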